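On the left of the arrow, `Brc1ccc(C[C:3]#[CH:8])cc1` is a terminal alkyne: C8 carries a hydrogen, and C3 carries a methylene group joined to a benzene ring with a bromine para to that link. Its partner `[CH:7]#[N+:5][NH-:9]` is the bare nitrile imine, with one hydrogen on C7, a formal plus charge on the central N5, and a hydrogen and a formal minus charge on N9. On the right of the arrow stands one molecule, `Brc1ccc(C[c:3]2[cH:7][n:5][nH:9][cH:8]2)cc1`. As drawn, from left to right, this step is a 1,3-dipolar cycloaddition of a nitrile imine to an alkyne.

Two bonds form: C7-C3 and N9-C8. These two new bonds close a pyrazole, a ring of five atoms in the order C3, C7, N5, N9, C8, with the methylene link to the bromophenyl ring on C3, a hydrogen on each of C7, N9 and C8, and none on N5. No bond between labelled atoms is gone outright. Drawn with alternating bonds, the ring has a double bond at C7-N5 and another at C3-C8, and both of these are triple bonds on the left. The formal charges on N5 and N9 are gone on the right.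

The energies are electronic, in the gas phase; both levels are run on one set of geometries, from B3LYP-D3(BJ)/def2-SVP; by reaction energy is meant the difference between the separate, relaxed molecules of the two sides. The reaction energy of this step is -107.1 kcal/mol at M06-2X/def2-TZVP, -110.5 kcal/mol at ωB97M-V/def2-TZVP, a shift of -3.4 kcal/mol. Within the class, over 384 counted steps, the same change of level shifts the reaction energy by -4.0 kcal/mol in the median, by -5.1 kcal/mol to -3.1 kcal/mol in eight of ten; this step, one of those counted, lies inside that span. Given a further step of the class, the estimate of the reaction energy at ωB97M-V/def2-TZVP is the value at M06-2X/def2-TZVP less 4.0 kcal/mol; 1.1 kcal/mol is the margin, as far as that span reaches from the median; the margin tells how well the one level can stand in for the other in this class, not how accurate either is. Worked on this step, -107.1 kcal/mol less 4.0 kcal/mol makes -111.1 kcal/mol; the value computed at ωB97M-V/def2-TZVP is -110.5 kcal/mol; the two values lie 0.6 kcal/mol apart, inside the margin.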